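I start with the drawing: `Clc1ccccc1-[c:1]1[cH:10][cH:7][c:13]([O:6][CH2:12][CH:11]=[CH2:5])[cH:2][cH:9]1>>Clc1ccccc1[C:1]1=[CH:10][C@H:7]([CH2:5][CH:11]=[CH2:12])[C:13](=[O:6])[CH:2]=[CH:9]1`. On the left, C13 of the benzene ring carries O6. O6 carries the allyl chain, with C12 on the oxygen, C11 in the middle and C5 at the far end. C7 stands next to C13 and bears a hydrogen. The ortho-chlorophenyl group sits on C1, para to C13. On the right, C7 carries the allyl chain through C5, and C13 is a carbonyl carbon.

So I commit to the bonds. C7-C5 forms. O6-C12 breaks. In the same step, C13-O6 rises to a double bond, C12-C11 rises to a double bond, and C11-C5 drops to a single bond.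

As drawn, from left to right, this step is a Claisen-type [3,3]-sigmatropic rearrangement of an allyl vinyl or allyl aryl ether, sulfide or amine.

Six of the labelled atoms form the ring of the transition state, and its shape is a chair.

How high should this climb be? From these structures, one would expect the ring to pay by giving up its benzene character. The forecaster reasoned that this loss would be the main cost. The forecaster reasoned that the strength of the carbon-oxygen bond would also raise the barrier.

And the end point? The forecaster reasoned that the ring would stay without that character in the product. It expected the new carbonyl and the new carbon-carbon bond to fall short of what the ring and the carbon-oxygen bond give up. The forecaster expected the product to lie above the reactant.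

Now I need numbers. The level is ωB97M-V/def2-TZVP//B3LYP-D3(BJ)/def2-SVP in the gas phase and the energies are given in electronic energy, unless something else is named; a barrier is counted from the reactant at its lowest located minimum. The calculation gives a barrier in electronic energy above the reactant at its lowest located minimum at ωB97M-V/def2-TZVP//B3LYP-D3(BJ)/def2-SVP in the gas phase that comes to 39.8 kcal/mol. The blind forecast of 35.0 kcal/mol for the barrier in electronic energy above the reactant at its lowest located minimum at ωB97M-V/def2-TZVP//B3LYP-D3(BJ)/def2-SVP in the gas phase was 4.8 kcal/mol too low.

I keep that saddle point and change the kind of energy. Zero-point energy is my first stop. Going from electronic energy to electronic energy with zero-point energy at B3LYP-D3(BJ)/def2-SVP in the gas phase lowers the barrier, counted from the reactant at its lowest located minimum, by 1.5 kcal/mol. Enthalpy is next, and I write down a barrier in enthalpy above the reactant at its lowest located minimum at ωB97M-V/def2-TZVP//B3LYP-D3(BJ)/def2-SVP in the gas phase that comes to 38.0 kcal/mol. Then comes free energy, where I find a barrier in free energy (harmonic, 1 atm) above the reactant at its lowest located minimum at ωB97M-V/def2-TZVP//B3LYP-D3(BJ)/def2-SVP in the gas phase that comes to 39.3 kcal/mol.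

The low modes need a word. The treatment after Grimme places each vibration's entropy between that of a harmonic oscillator and that of a free rotor, closer to the rotor the softer the vibration, while zero-point energy and enthalpy stay harmonic. With that treatment I have a barrier in free energy (low modes after Grimme, 1 atm) above the reactant at its lowest located minimum at ωB97M-V/def2-TZVP//B3LYP-D3(BJ)/def2-SVP in the gas phase that comes to 38.9 kcal/mol.

The standard state comes last. In the harmonic treatment I get a barrier in free energy (harmonic, 1 M) above the reactant at its lowest located minimum at ωB97M-V/def2-TZVP//B3LYP-D3(BJ)/def2-SVP in the gas phase that comes to 39.3 kcal/mol. With the low modes after Grimme I get a barrier in free energy (low modes after Grimme, 1 M) above the reactant at its lowest located minimum at ωB97M-V/def2-TZVP//B3LYP-D3(BJ)/def2-SVP in the gas phase that comes to 38.9 kcal/mol.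

From where do I count? So far, from the reactant at its lowest located minimum. The minimum at the reactant end of the path is a starting point of its own. From there I read a barrier in electronic energy above the minimum at the reactant end of the path at ωB97M-V/def2-TZVP//B3LYP-D3(BJ)/def2-SVP in the gas phase that comes to 39.2 kcal/mol.

Now for where the step leads, which is `C=CC[C@H]1C=C(c2ccccc2Cl)C=CC1=O`. I find a reaction energy in electronic energy between the separate, relaxed molecules of the two sides at ωB97M-V/def2-TZVP//B3LYP-D3(BJ)/def2-SVP in the gas phase that comes to 8.5 kcal/mol. The blind forecast of 4.0 kcal/mol for the reaction energy in electronic energy between the separate, relaxed molecules of the two sides at ωB97M-V/def2-TZVP//B3LYP-D3(BJ)/def2-SVP in the gas phase was 4.5 kcal/mol too low. I also get a reaction energy in electronic energy between the minima at the two ends of the path at ωB97M-V/def2-TZVP//B3LYP-D3(BJ)/def2-SVP in the gas phase that comes to 10.8 kcal/mol. I note a reaction energy in electronic energy between the minima at the two ends of the path at B3LYP-D3(BJ)/def2-SVP in the gas phase that comes to 12.3 kcal/mol.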